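`CS[C:4](=[S:5])[O:1][C@@:3](C)(C(F)(F)F)[CH3:8]`

H8-S5 forms, and H8-C8 and C3-O1 break, in this step: `CS[C:4](=[S:5])[O:1][C@@:3](C)(C(F)(F)F)[CH3:8]>>CS[C:4]([SH:5])=[O:1].C[C:3](C(F)(F)F)=[CH2:8]`.

The step drawn here, read from left to right, is a Chugaev elimination.

What is the molecule on the left? It is `CS[C:4](=[S:5])[O:1][C:3](C)([CH3:8])C(F)(F)F`, a xanthate ester. C4 bears S5 as a thiocarbonyl sulfur, O1, and a further sulfur atom that carries a methyl group. O1 links C4 to C3. C3 carries the trifluoromethyl group, a methyl group and the methyl carbon C8, and H8 is one of the three hydrogens on C8.

What stands on the right? Two molecules. One is `CS[C:4](=[O:1])[SH:5]`, in which C4 bears O1 as a carbonyl oxygen, S5 with the former H8 on it, and the sulfur atom with its methyl group. The other is the alkene `[CH2:8]=[C:3](C)C(F)(F)F`, with the trifluoromethyl group and a methyl group on C3 and a methylene end at C8.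

Which bonds are new and which are gone? H8 passes from C8 to S5: H8-S5 forms and H8-C8 breaks. C3-O1 breaks, which parts the two molecules. C8-C3 rises to a double bond, O1-C4 rises to a double bond, and C4-S5 drops to a single bond. At the transition state the reacting atoms H8, S5, C4, O1, C3 and C8 form a ring of six atoms.

By reaction energy is meant the difference between the separate, relaxed molecules of the two sides; the geometries come from B3LYP-D3(BJ)/def2-SVP and stay the same at both levels; the comparison is of electronic energies in the gas phase.

At M06-2X/def2-TZVP this step's reaction energy is 11.5 kcal/mol; at ωB97M-V/def2-TZVP it is 10.2 kcal/mol: the reaction energy shifts by -1.3 kcal/mol.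

Among the 148 steps counted for this class, the same change of level shifts the reaction energy by -0.8 kcal/mol in the median, by -1.5 kcal/mol to -0.3 kcal/mol in eight of ten; among those counted, this step lies inside that span.

With a further step of this class in hand, take 0.8 kcal/mol off the value at M06-2X/def2-TZVP, and the result estimates that step's reaction energy at ωB97M-V/def2-TZVP, allowing 0.7 kcal/mol, as far as that span reaches from the median; such a margin covers the move from one level to the other and says nothing of the error left at the second.

Applied to this step, the rule turns 11.5 kcal/mol into 10.7 kcal/mol (less 0.8 kcal/mol), where ωB97M-V/def2-TZVP gives 10.2 kcal/mol; the difference, 0.5 kcal/mol, is inside the margin.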